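Which bonds have to be made and broken in `C[S@:9](=[O:3])[CH2:4][CH2:6]c1ccccn1>>C[S:9][OH:3].c1ccc([CH:6]=[CH2:4])nc1`, and what is attached at each reacting atom?

As drawn, from left to right, this step is a sulfoxide syn elimination.

One bond forms and two break: H6-O3 forms, H6-C6 breaks, and C4-S9 breaks. H6 passes from C6 to O3. C6-C4 rises to a double bond. The sulfur-oxygen bond is drawn double on the left and single on the right.

The reactant `C[S@:9](=[O:3])[CH2:4][CH2:6]c1ccccn1` is a sulfoxide. Its sulfur, S9, bears a methyl group, O3 and C4, and it is drawn with a defined configuration. Along the reactant the reacting atoms run O3, S9, C4, C6, H6, and H6 is the atom that bonds to O3. C4 and C6 are both methylene carbons. H6 is one of the two hydrogens on C6, and C6 also bears the pyridine ring, through the ring carbon next to the ring nitrogen.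

The sulfur product `C[S:9][OH:3]` is a sulfenic acid: S9 carries the methyl group and O3, and O3 carries the former H6. In the other product, `[CH2:4]=[CH:6]c1ccccn1`, C6 and C4 make up a vinyl group on the pyridine ring, with C4 as its methylene end.

The structures are the gas-phase ones throughout, and a solvent model is laid on them in single-point calculations; each barrier stands above the reactant at its lowest located minimum; barriers are told in electronic energy, at B3LYP-D3(BJ)/def2-SVP. This step has a barrier of 21.6 kcal/mol in the gas phase and one of 22.8 kcal/mol in a conductor-like polarizable continuum model of toluene, and the shift is +1.2 kcal/mol. Among the steps counted for the class, 106 in all, the barrier shifts by a median of +1.1 kcal/mol, in eight of ten steps by +0.4 kcal/mol to +1.6 kcal/mol; this step, itself counted, lies within that span. As for a further step of this class, the estimate of the barrier in the conductor-like model of toluene is the value in the gas phase plus 1.1 kcal/mol; the margin on that is 0.7 kcal/mol (so far does the span reach from its median); the margin is on the shift alone, not on how true the continuum model is; the margin of this class is larger than half of its median shift (0.7 kcal/mol against 1.1 kcal/mol): in eight of ten counted steps the barrier shifts the same way, by +0.4 kcal/mol at one end and +1.6 kcal/mol at the other. Carried out on this step, the rule gives 21.6 kcal/mol plus 1.1 kcal/mol, that is 22.7 kcal/mol; the barrier computed in the conductor-like model of toluene is 22.8 kcal/mol, so that 0.1 kcal/mol lies between the two, inside the margin; without the 1.1 kcal/mol of the rule the gap is 1.2 kcal/mol. A basis as small as def2-SVP describes oxidised sulfur poorly. On the same geometries the more reliable ωB97M-V/def2-TZVP gives this step a gas-phase barrier of 32.3 kcal/mol.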